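I begin with what the forecaster could see. It had the drawn structures, the bonds that change, the level, the medium and the questions asked. It had no number from the calculation. I put myself in the same place and read the drawing.

The step as drawn is `C/[N:1]=[C:3](C)/[CH:7]=[C:2](/c1ccc(Br)cc1)[CH3:9]>>C[NH:1]/[C:3](C)=[CH:7]\[C:2](c1ccc(Br)cc1)=[CH2:9]`.

I walk along the chain: N1, C3, C7, C2, C9. N1 carries a methyl group and is double-bonded to C3. C3 also carries a methyl group. C7 is double-bonded to C2, and C2 bears the bromophenyl ring. C9 is a methyl carbon on C2, and H9 starts on it. The H9-C9 bond breaks. The H9-N1 bond forms. C3-N1 drops to a single bond, and so does C2-C7. C9-C2 rises to a double bond, and so does C7-C3.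

As drawn, from left to right, this step is a [1,5] sigmatropic shift of hydrogen from a methyl group, cis to the imine carbon and facing the lone pair of nitrogen, to the nitrogen of a 1-azadiene, giving a dienamine.

Now the forecaster's reasoning. The forecaster reasoned that the shift would be concerted. The forecaster reasoned that the barrier would come mainly from two costs: partly breaking a strong methyl carbon-hydrogen bond and bending the chain into a cyclic geometry. The forecaster thought that the aza terminus and the conjugating aryl group would trim those costs somewhat. The forecaster judged a value for the barrier from those terms. The forecaster argued that the product should lie close in energy to the reactant. The forecaster concluded that the transition state should therefore be central. It reasoned that both bonds to H9 should be stretched at that point. It reasoned that the forming bond to N1 should come out shorter than the breaking bond to C9, since a nitrogen-hydrogen bond should be intrinsically shorter than a carbon-hydrogen bond.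

I turn to the calculation, and I take the energies now. What follows is electronic energy at ωB97M-V/def2-TZVP on geometries from B3LYP-D3(BJ)/def2-SVP in the gas phase, with each barrier counted from the reactant at its lowest located minimum, wherever nothing else is named.

I start with the two ends of the step. The calculation gives a reaction energy that comes to 0.9 kcal/mol in electronic energy between the reactant and the product, each at its lowest located minimum at ωB97M-V/def2-TZVP//B3LYP-D3(BJ)/def2-SVP in the gas phase.

Next I want the height of the climb. The computed step has a barrier of 25.7 kcal/mol in electronic energy above the reactant at its lowest located minimum at ωB97M-V/def2-TZVP//B3LYP-D3(BJ)/def2-SVP in the gas phase. The blind forecast of 33.0 kcal/mol for the barrier in electronic energy above the reactant at its lowest located minimum at ωB97M-V/def2-TZVP//B3LYP-D3(BJ)/def2-SVP in the gas phase came out 7.3 kcal/mol too high.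

I move to the geometry, and I take the breaking bond. The path opens with an H9-C9 distance of 1.10 Å at the reactant end of the path. The saddle point has an H9-C9 distance of 1.38 Å at the transition state. The forecast of 1.40 Å for H9-C9 came out 0.02 Å too long, which counts as a hit.

I go to the other side of H9. The path closes with an H9-N1 distance of 1.02 Å at the product end of the path. The optimised saddle point has an H9-N1 distance of 1.32 Å at the transition state. The forecast of 1.30 Å for H9-N1 came out 0.02 Å too short, which counts as a hit.

One convention comes in here: the charges are IAO charges and the bond orders are of Wiberg's kind, in the IAO basis, at B3LYP-D3(BJ)/def2-SVP.

I check the three atoms that pass the hydrogen along, each at both places. H9 carries 0.17 e on H9 at the reactant end of the path and 0.21 e on H9 at the transition state. C9 carries -0.40 e on C9 at the reactant end of the path and -0.47 e on C9 at the transition state. N1 carries -0.30 e on N1 at the reactant end of the path and -0.27 e on N1 at the transition state.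

Then I walk the chain once more. The saddle point has a C9-C2 bond order of 1.29 and a C7-C3 bond order of 1.30. Beside them stand a C2-C7 bond order of 1.44 and a C3-N1 bond order of 1.51.

Last come the two bonds to H9. The same structure has an H9-N1 bond order of 0.44 and an H9-C9 bond order of 0.45. H9-N1 has covered 49% of the way to its product bond order, and H9-C9 has covered 52% of the way to its product bond order. The two forming and breaking bonds have made 50% of their change in bond order on average. H9-C9 and H9-N1 are about equally far along at the transition state. I note a synchronicity of 0.96 at the transition state. The path has a single stage.

The blind forecast that the transition state would be central holds: the transition state is central.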